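In `O=[C:9]1[CH2:2][C@@:8](c2ccccn2)(C(F)(F)F)[O:6]1>>O=[C:9]=[CH2:2].FC(F)(F)[C:8](c1ccccn1)=[O:6]`, C2-C8 breaks, O6-C9 breaks, C2-C9 rises to a double bond and C8-O6 rises to a double bond. No bond forms between two atoms that were apart in the starting material.

Start with the reactant. It is a four-membered lactone ring built from C9, C2, C8 and O6. C9 is the carbonyl carbon of the ring, with its outer oxygen double-bonded to it, and O6 is the ring oxygen. C2 is the methylene between C9 and C8. C8 carries four different groups: C2, O6, a six-membered ring holding one nitrogen, joined through the carbon next to that nitrogen, and a trifluoromethyl group. That makes C8 a stereocentre, and the drawing gives one configuration.

Now do the bookkeeping atom by atom, the way I check any drawn mechanism. C2 starts with two hydrogens plus C9 and C8 as neighbours, and it ends with the two hydrogens and C9 alone, joined to it by a double bond. C9 starts with three neighbours and ends with two, the outer oxygen and C2, each double-bonded, and that is the ketene. O6 starts as the bridge between C8 and C9 and ends as a carbonyl oxygen on C8 alone. C8 ends with three neighbours, O6, the nitrogen ring and the trifluoromethyl group, and that is the ketone, with the stereocentre gone.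

So the ring comes apart into two fragments of two ring atoms each: C2 and C9 leave as ketene, and C8 and O6 stay with the two substituents. The nitrogen ring and the trifluoromethyl group keep all their bonds, and the outer oxygen on C9 keeps its double bond.

How high is the barrier to this split?

Energies are electronic, at B3LYP-D3(BJ)/def2-SVP; the barrier is counted from the minimum at the reactant end of the path; each number in a solvent rests on single points at the gas-phase geometries and is set against the gas phase; 0.5 kcal/mol or less counts as about the same. For this split the calculation finds a barrier of 54.8 kcal/mol in the gas phase. In acetonitrile the conductor-like model raises the barrier by 0.4 kcal/mol and SMD raises it by 0.9 kcal/mol: the first counts as about the same as in the gas phase. In toluene the conductor-like model raises the barrier by 0.3 kcal/mol and SMD raises it by 0.7 kcal/mol: the first counts as about the same as in the gas phase. Between the two solvents in the conductor-like model the barrier differs by 0.1 kcal/mol, which counts as about the same. The charges are IAO charges. The labelled atoms as drawn are the methylene carbon C2, the substituted carbon C8, the ring oxygen O6 and the carbonyl carbon C9, and the bonds that change at them are C2-C8, O6-C9, C2-C9 and C8-O6. At the transition state the labelled atoms bear 0.28 e more charge, signs aside, than at the reactant end of the path. In every 100 steps computed alike whose labelled atoms bear over 0.10 e more charge, signs aside, at the transition state, acetonitrile in the conductor-like model lowers the barrier in 64, raises it in 16 and leaves it about the same in 20: this step belongs to the 20 with about the same barrier; in SMD acetonitrile raises this step's barrier.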